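For the ring opening `N[C:3]1=[CH:1][CH2:4][CH2:9]1>>N[C:3](=[CH2:9])[CH:1]=[CH2:4]`, how high is the barrier above the reactant, and how long is C9-C4 at the transition state? The answer is wanted in the following convention. Bond orders (Wiberg, IAO basis) and IAO charges are ours, at B3LYP-D3(BJ)/def2-SVP on the geometries of the RGD1 data set. The saddle point and the energies are that set's own: electronic energies at B3LYP-D3/TZVP in the gas phase, each side as the set optimised it. The set assigned the saddle point to this reaction with a trained classifier, and it reports no path followed from it at a DFT level. In the set the step runs the other way round, from the side told here as the product; the barrier at the set's level is counted from the set's own energies of the saddle point and of the side told here as the reactant.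

Read the structures before anything else. The reactant `N[C:3]1=[CH:1][CH2:4][CH2:9]1` is a four-membered carbon ring. C3 carries the amino group and is double-bonded to C1; C1 is bonded to the methylene C4, C4 to the methylene C9, and C9 returns to C3. The product `[CH2:4]=[CH:1][C:3](=[CH2:9])N` is an open chain in which C9 and C4 are no longer bonded. Each of them is a terminal methylene end there, and the amino group remains on C3.

Which bonds change? One bond breaks: C9-C4 is lost. Of the other ring bonds, C3-C9 rises to a double bond, C3-C1 drops to a single bond, and C1-C4 rises to a double bond. No new bond forms, so the product side is one molecule, and the reacting atoms form a ring of four atoms at the transition state.

How wide has the ring opened at the saddle point? The optimised structure has a C9-C4 distance of 2.14 Å at the transition state, with a bond order of 0.63 for C9-C4. On how much of its change this bond has made: C9-C4 has made 40% of its change in bond order.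

What do the three other ring bonds look like in the same picture? The computed values are a bond order of 1.28 for C3-C9, a bond order of 1.48 for C3-C1 and a bond order of 1.37 for C1-C4.

Where does the saddle point stand between the two sides? On that question, the transition state is central.

How high is the climb? The calculation finds a barrier above the reactant that comes to 33.3 kcal/mol. What does the opening return in energy? Between ring and open chain there is a reaction energy that comes to -10.3 kcal/mol. What does the way back cost? Closing the chain to the ring meets a 43.7 kcal/mol reverse barrier above the product.

Answer: a barrier of 33.3 kcal/mol above the reactant at B3LYP-D3/TZVP; C9-C4 at 2.14 Å at the transition state.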